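`C[C:8](C)([O:3]O)[C:9](O)=[O:7]`

In the reactant the saturated carbon C8 carries two methyl groups and, through O3, a hydroperoxy group, and its fourth bond runs to C9, the carbon of a carboxylic acid group, which holds a hydroxyl group and the doubly bonded O7: `C[C:8](C)([O:3]O)[C:9](O)=[O:7]>>C[C:8]1(C)[O:7][C:9]1(O)[O:3]O`. Sorted by what happens to the bonds, this step stands with steps that start from one molecule, from two public data sets, recomputed at one level, in which likewise two carbon-oxygen bonds form, a carbon-oxygen bond breaks and a carbon-oxygen double bond becomes a single bond. For the class it counts which bonds change and which of them share an atom, nothing else in the molecule; no member has more than 10 non-hydrogen atoms. C8 and C9 are neighbours, and each carries one oxygen that takes part: O3 on C8, O7 on C9. O3 is the inner oxygen of the hydroperoxy group, the one bonded to carbon; its outer oxygen bears the hydrogen. C9 is drawn with three neighbours. C8-O3 breaks and C9-O3 forms: the hydroperoxy group changes carbon. C8-O7 forms, and C9-O7 drops to a single bond. At the saddle point the reacting atoms C8, O3, C9 and O7 form a ring of four atoms. The product holds a three-membered ring of C8, O7 and C9. Beside its two ring bonds, C9 now bears a hydroxyl group and the hydroperoxy group, and C8 bears two methyl groups. Measured from the minimum at the reactant end of the path, the two barriers share one level, B3LYP-D3(BJ)/def2-SVP in the gas phase, which also gave geometries and harmonic frequencies; in this class one molecule passes through the saddle point. At absolute zero the vibrations still hold energy, the zero-point energy; its change up to the saddle point corrects the electronic barrier. This step's barrier goes from 65.0 kcal/mol in electronic energy to 61.8 kcal/mol with zero-point energy: by -3.2 kcal/mol. Among 65 steps of this class the correction runs from -3.2 kcal/mol to -1.1 kcal/mol in four cases of five, with -1.8 kcal/mol as its median; the step told here lies at the lower end of that range. With 1.8 kcal/mol taken off, the electronic barrier met the barrier with zero-point energy within 1.4 kcal/mol in at least four of five counted steps; the same serves for a further step of the class. Here: 65.0 kcal/mol less 1.8 kcal/mol leaves 63.2 kcal/mol, against 61.8 kcal/mol computed: 1.4 kcal/mol apart, inside the margin.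

How often such an estimate holds was counted on some computed cases of the class; for further cases it may hold less often.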